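`c1ccc(O[C:2]([S:7][CH2:4][CH:1]=[CH2:8])=[CH2:6])cc1`

C6-C8 has to be made and S7-C4 has to be broken, and you can read both off the reaction as drawn: `c1ccc(O[C:2]([S:7][CH2:4][CH:1]=[CH2:8])=[CH2:6])cc1>>c1ccc(O[C:2](=[S:7])[CH2:6][CH2:8][CH:1]=[CH2:4])cc1`. Take the left side. What is bonded to what? C2 carries three things: the phenoxy group through its oxygen, S7, and a double bond to the methylene end C6. S7 in turn carries an allyl group, whose chain runs C4, C1, C8, with the double bond between C1 and C8. So walk along the backbone from one end to the other: C6, C2, S7, C4, C1, C8. That is six atoms in a row, with a double bond at each end and S7-C4 in the middle.

Where does the new bond go? C6 and C8 are the two ends of that row, and joining them makes C6-C8. S7-C4 breaks in the same step. What has to happen to the rest? C6-C2 drops to a single bond and C2-S7 rises to a double bond. C1-C8 drops to a single bond and C4-C1 rises to a double bond. So one bond forms, one breaks, and two double bonds change places. Does any hydrogen move? None does: C6, C8 and C4 are methylene carbons on both sides of the arrow, and C1 keeps its one hydrogen.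

What do you get on the right side? The phenoxy group stays on C2, which is now double-bonded to S7. The allyl chain was attached through C4 and is now attached through C8, and C4 has become the methylene end of a double bond. At the saddle point the six reacting atoms form a ring, and its shape is a chair.

Energies are electronic, at B3LYP-D3(BJ)/def2-SVP; the barrier is counted from the minimum at the reactant end of the path; each number in a solvent rests on single points at the gas-phase geometries and is set against the gas phase; 0.5 kcal/mol or less counts as about the same. The calculation gives this step a barrier of 17.8 kcal/mol in the gas phase. For acetonitrile, the conductor-like model lowers the barrier by 0.6 kcal/mol; SMD lowers it by 1.1 kcal/mol. For toluene, the conductor-like model lowers the barrier by 0.3 kcal/mol; SMD lowers it by 0.9 kcal/mol: the first counts as about the same as in the gas phase. Between the two solvents in the conductor-like model the barrier differs by 0.3 kcal/mol, which counts as about the same. Charges are IAO charges. The labelled atoms are C2, S7, C4, C1, C8 and C6, the six atoms of the backbone as drawn, and at them C6-C8 forms, S7-C4 breaks, C2-S7 and C4-C1 rise to double bonds, and C6-C2 and C1-C8 drop to single bonds. Signs aside, the labelled atoms bear 0.22 e less charge at the transition state than at the reactant end of the path. Take 100 steps computed alike whose labelled atoms bear over 0.10 e less charge, signs aside, at the transition state: acetonitrile in the conductor-like model lowers the barrier in 31 of them, leaves it about the same in 36 and raises it in 33; this step is among the 31 with the lower barrier; in SMD acetonitrile lowers this step's barrier.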